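What can be read off the drawing before any number is asked for? The reactant is `CC(C)(C=O)/C(O)=C/O`, with its reacting atoms labelled as `C[C:9](C)([CH:3]=O)/[C:6](O)=[CH:1]/O`. C9 carries two methyl groups, the formyl carbon C3 and C6. C6 bears a hydroxyl group and is drawn with a double bond to C1, which bears a hydroxyl group and a hydrogen of its own. In the product `C[C:9](C)=[C:6](O)[CH:1](O)[CH:3]=O` the formyl group stands on C1. C9-C3 breaks and C3-C1 forms. C9-C6 rises to a double bond, and C6-C1 drops to a single bond. At the transition state the reacting atoms C3, C9, C6 and C1 form a ring of four atoms.

What would one expect from these structures alone? The forecaster reasoned that no outside reagent takes part and that no charge arises overall. It therefore expected one saddle point with C3 partly bonded to both ends, and it expected no intermediate on the way. The forecaster thought that the hydroxyl group on C6 could feed the new double bond as C3 departs, so the loosening of C9-C3 should come before the closing of C3-C1. The forecaster judged that starting material and product should be close in energy, so the saddle point should stand in the middle of the path. The forecaster argued that shifting a carbon group across an alkene in this way is awkward, and the cost it guessed is the one quoted further down.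

Before anything is believed, the conventions have to be known. For the energies, the level is B3LYP-D3(BJ)/def2-SVP in the gas phase and the energies are given in electronic energy, unless something else is named; a barrier is counted from the minimum at the reactant end of the path. For the bonds, charges are IAO charges and bond orders are Wiberg bond orders in the IAO basis.

Where do C3 and its two partners stand at the start of the stretch? In the calculation, 2% into the stretch of the path in which the bonds change, the electronic energy at B3LYP-D3(BJ)/def2-SVP in the gas phase stands at 14.8 kcal/mol above the minimum at the reactant end of the path; C3-C1 is 2.48 Å long (bond order 0.08), C9-C3 is 1.55 Å long (0.92).

The next thing a sceptic wants is the top of the path. The computed profile has a 51.9 kcal/mol barrier in electronic energy above the minimum at the reactant end of the path at B3LYP-D3(BJ)/def2-SVP in the gas phase. A second method on the same geometries yields a 55.8 kcal/mol barrier in electronic energy above the minimum at the reactant end of the path at ωB97M-V/def2-TZVP//B3LYP-D3(BJ)/def2-SVP in the gas phase. On the size of the climb, the blind forecast of 38.0 kcal/mol for the barrier in electronic energy above the minimum at the reactant end of the path at B3LYP-D3(BJ)/def2-SVP in the gas phase lies 13.9 kcal/mol under the calculated value.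

Where along the stretch is that top? The transition state lies at 49% of the stretch of the path in which the bonds change. The blind forecast that the transition state would be central holds: judged by how far the bond changes have come, the transition state is central.

How far has each of the two bonds to C3 come there? By the computed bond orders, at the transition state, C9-C3 and C3-C1 are about equally far along. Now the sequence: the blind forecast that C9-C3 would change before C3-C1 along the path stays open: the calculation does not settle it.

Beyond the top, the thing to look at is the distance of C3 from each of its two partners. On the product side, 75% into the stretch of the path in which the bonds change, the electronic energy at B3LYP-D3(BJ)/def2-SVP in the gas phase stands at 31.2 kcal/mol above the minimum at the reactant end of the path; C3-C1 is 1.72 Å long (bond order 0.79), C9-C3 is 2.29 Å long (0.16).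

One question is left, the number of stages in which all this happens. As to that, the blind forecast that the path would run in one stage holds: along the path the bonds change in one stage.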